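Set the methoxy member, `[CH:9]#[N+:3][CH2-:8].CO[CH:2]=[CH2:7]>>CO[C@@H:2]1[CH:9]=[N:3][CH2:8][CH2:7]1`, beside the trifluoroacetyl member, `[CH:9]#[N+:3][CH2-:8].O=C(C(F)(F)F)[CH:2]=[CH2:7]>>O=C(C(F)(F)F)[C@@H:2]1[CH:9]=[N:3][CH2:8][CH2:7]1`. All twelve members share one partner, `[CH:9]#[N+:3][CH2-:8]`, and differ in the alkene, here `[CH2:7]=[CH:2]OC` and `[CH2:7]=[CH:2]C(=O)C(F)(F)F`. Two bonds form, C9-C2 and C8-C7. C2-C7 drops to a single bond, and N3-C9 drops from a triple to a double bond. The drawn product `CO[C@@H]1C=NCC1` holds a five-membered ring with one carbon-nitrogen double bond, and every product of the series contains that ring.

The group that varies stands on C2, the alkene carbon that bonds to C9; C7, the other alkene carbon, is an unsubstituted methylene end in every member. Read from the atom attached to C2, the members form five sets. Oxygen stands on C2 in the methoxy, trimethylsiloxy, methoxycarbonyloxy and acetoxy members. A carbonyl carbon stands there in the methylcarbamoyl and trifluoroacetyl members. A ring carbon stands there in the cyclopropyl and cyclobutyl members, a methylene carbon in the cyanomethyl, allyl and benzyl members, and a carbon bearing two fluorines in the pentafluoroethyl member.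

How high is the barrier for each member, and what changes along with it? Here the level is ωB97M-V/def2-TZVP//B3LYP-D3(BJ)/def2-SVP in the gas phase, energies are told in electronic energy and a barrier is measured from the separated molecules, save where something else is named. The highest barrier in electronic energy above the separated molecules at ωB97M-V/def2-TZVP//B3LYP-D3(BJ)/def2-SVP in the gas phase in the series is 11.5 kcal/mol, for the methoxy member. The lowest barrier in electronic energy above the separated molecules at ωB97M-V/def2-TZVP//B3LYP-D3(BJ)/def2-SVP in the gas phase in the series is -2.6 kcal/mol, for the trifluoroacetyl member. Those values span a range of 14.1 kcal/mol between the lowest and the highest value of the barrier in electronic energy above the separated molecules at ωB97M-V/def2-TZVP//B3LYP-D3(BJ)/def2-SVP in the gas phase in the series.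

The two members with a ring carbon on C2 stand side by side: the barrier in electronic energy above the separated molecules at ωB97M-V/def2-TZVP//B3LYP-D3(BJ)/def2-SVP in the gas phase for the cyclopropyl member, 8.5 kcal/mol, is higher than that for the cyclobutyl member, 7.0 kcal/mol. For a pair from the oxygen set and the methylene set, the barrier in electronic energy above the separated molecules at ωB97M-V/def2-TZVP//B3LYP-D3(BJ)/def2-SVP in the gas phase for the acetoxy member, 7.2 kcal/mol, and that for the allyl member, 8.2 kcal/mol, are about the same. The trimethylsiloxy and cyanomethyl members form a second such pair: the barrier in electronic energy above the separated molecules at ωB97M-V/def2-TZVP//B3LYP-D3(BJ)/def2-SVP in the gas phase for the cyanomethyl member, 5.0 kcal/mol, is lower than that for the trimethylsiloxy member, 10.1 kcal/mol. The pentafluoroethyl member meets the methoxycarbonyloxy member here: the barrier in electronic energy above the separated molecules at ωB97M-V/def2-TZVP//B3LYP-D3(BJ)/def2-SVP in the gas phase for the methoxycarbonyloxy member, 7.1 kcal/mol, is higher than that for the pentafluoroethyl member, 2.0 kcal/mol. Two values remain: a barrier for the methylcarbamoyl member of 2.6 kcal/mol in electronic energy above the separated molecules at ωB97M-V/def2-TZVP//B3LYP-D3(BJ)/def2-SVP in the gas phase and a barrier for the benzyl member of 7.2 kcal/mol in electronic energy above the separated molecules at ωB97M-V/def2-TZVP//B3LYP-D3(BJ)/def2-SVP in the gas phase.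

Each ring closure also has a reaction energy. The calculation finds a reaction energy for the methoxy member of -71.2 kcal/mol in electronic energy between the separate, relaxed molecules of the two sides at ωB97M-V/def2-TZVP//B3LYP-D3(BJ)/def2-SVP in the gas phase. Beside it stands a reaction energy for the trimethylsiloxy member of -73.1 kcal/mol in electronic energy between the separate, relaxed molecules of the two sides at ωB97M-V/def2-TZVP//B3LYP-D3(BJ)/def2-SVP in the gas phase. The carbonyl set brings a reaction energy for the trifluoroacetyl member of -74.9 kcal/mol in electronic energy between the separate, relaxed molecules of the two sides at ωB97M-V/def2-TZVP//B3LYP-D3(BJ)/def2-SVP in the gas phase. Its second member has a reaction energy for the methylcarbamoyl member of -75.5 kcal/mol in electronic energy between the separate, relaxed molecules of the two sides at ωB97M-V/def2-TZVP//B3LYP-D3(BJ)/def2-SVP in the gas phase. Then there is a reaction energy for the pentafluoroethyl member of -78.1 kcal/mol in electronic energy between the separate, relaxed molecules of the two sides at ωB97M-V/def2-TZVP//B3LYP-D3(BJ)/def2-SVP in the gas phase. Does the reaction energy go along with the barrier here?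

Among the twelve members, in twenty-eight of the thirty-five pairs that differ in both, the lower barrier in electronic energy above the separated molecules at ωB97M-V/def2-TZVP//B3LYP-D3(BJ)/def2-SVP in the gas phase goes with the lower reaction energy between the separate, relaxed molecules of the two sides, in the other seven with the higher; in twenty-one further pairs the barrier differs though the reaction energy does not.

Next come the lengths of the two forming bonds. Taking the first two members again, C9-C2 at the transition state of the methoxy member, 2.45 Å, is longer than C8-C7, 2.36 Å, and C8-C7 at the transition state of the trifluoroacetyl member, 2.36 Å, is shorter than C9-C2, 2.59 Å. In the oxygen set, C8-C7 at the transition state of the methoxycarbonyloxy member, 2.45 Å, is longer than C9-C2, 2.39 Å. Does the C8-C7 distance at the transition state go along with the barrier?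

Among the twelve members, in nineteen of the thirty-eight pairs that differ in both, the lower barrier in electronic energy above the separated molecules at ωB97M-V/def2-TZVP//B3LYP-D3(BJ)/def2-SVP in the gas phase goes with the shorter C8-C7 distance at the transition state, in the other nineteen with the longer: the two do not go one way together; in eighteen further pairs the barrier differs though that distance does not.

Now the bond orders. By bond order is meant the Wiberg bond order in the IAO basis, at B3LYP-D3(BJ)/def2-SVP. On average the two forming bonds stand at 27% of their change in bond order at the transition state of the methoxy member, and on average the two forming bonds stand at 19% of their change in bond order at the transition state of the trifluoroacetyl member. How evenly do the two forming bonds change? The calculation assigns a synchronicity of 0.93 at the transition state of the methoxy member and a synchronicity of 0.66 at the transition state of the trifluoroacetyl member. At the transition state of the methoxy member, C8-C7 and C9-C2 are about equally far along. The transition state is early in all twelve members.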